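`[Pd+:5](<-[P:2](c1ccccc1)(c1ccccc1)c1ccccc1)([c:1]1c(sc(n1)OCCCN1CCCCC1)-c1ccccc1)<-[OH:3][B-:6]([c:4]1cccs1)(O)O`

Of the aryl groups in this step, the thiazole sits on Pd5 through C1, the ring carbon next to its nitrogen, while the thienyl group sits on B6 through C4. The thiazole also carries a phenyl group on the carbon beside C1, and the carbon between its sulfur and nitrogen holds an oxygen that leads through a propyl chain to a piperidine nitrogen. The step reads `[Pd+:5](<-[P:2](c1ccccc1)(c1ccccc1)c1ccccc1)([c:1]1c(sc(n1)OCCCN1CCCCC1)-c1ccccc1)<-[OH:3][B-:6]([c:4]1cccs1)(O)O>>[Pd:5]([c:4]1cccs1)(<-[P:2](c1ccccc1)(c1ccccc1)c1ccccc1)(<-[OH:3][B:6](O)O)[c:1]1c(-c2ccccc2)sc(n1)OCCCN1CCCCC1`. In kind, the step is a transmetalation from a bound boronate. Boron holds hydroxy groups besides the thienyl group, and O3 of one of them is also bound to Pd5, which links the metal to boron. The drawing places a positive charge on palladium and a negative charge on boron at the start, and neither charge at the end. The source of both energies and geometries is the neural network potential OrbMol v2. The phosphine is triphenylphosphine, bound through P2. At the start C4 is bound to B6 and already reaches the fourth site on Pd5. This is a single step of the cycle, from a complex treated as formed. The thienyl group is the one that travels: Pd5-C4 forms and C4-B6 breaks. At the end, the boron unit remains on palladium through O3.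

How far has the transfer run at the top of the path, and what happens to the geometry at boron? Pd5-C4 runs from 2.29 Å through 2.10 Å in the transition state to 2.03 Å. C4-B6 is 1.66 Å in the form it leaves and 2.03 Å in the transition structure. The total of the angles between the oxygens at B6 goes from 330° in the form it leaves to 344° at the saddle point and to 360° in the form it reaches. How are the groups arranged on palladium, and does the thiazole bond take part? Around Pd5, C4 faces P2 and O3 faces C1 in the transition structure. The angle P2-Pd5-C4 is 177° in the transition state and 174° in the form it reaches. In the form it leaves Pd5-C1 is 1.97 Å, at the transition state 1.97 Å, in the form it reaches 1.96 Å. What does the phosphine do meanwhile? In the form it leaves Pd5-P2 is 2.26 Å, at the transition state 2.31 Å, in the form it reaches 2.35 Å. The potential was fitted to ωB97M-V in def2-TZVPD.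

What does the passage cost in energy? Gas-phase electronic energy is meant, measured from the starting form, unless noted. The path crosses an 8.0 kcal/mol barrier in electronic energy and a barrier of 7.3 kcal/mol in free energy at 298 K, Grimme's treatment of low modes. The path began from a single initial conformer. The step ends 8.9 kcal/mol below its start in electronic energy. In free energy at 298 K, the end minus the start is -10.1 kcal/mol. The end form faces a return barrier of 16.9 kcal/mol in electronic energy.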